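`COc1cc2nccc(Oc3cc[c:6]([NH:3][C:4](=[O:1])[C@H:5](C(C)(C)C)[N:7](C(=O)c4ccc(F)cc4)C(C)(C)C)cc3F)c2cc1OC`

We begin with what stays put on both sides of this step: the dimethoxyquinoline, its ether link to the fluorinated ring, the tert-butyl group on C5, and the tert-butyl and fluorobenzoyl groups on N7 all keep every bond they have.

`COc1cc2nccc(Oc3cc[c:6]([NH:3][C:4](=[O:1])[C@H:5](C(C)(C)C)[N:7](C(=O)c4ccc(F)cc4)C(C)(C)C)cc3F)c2cc1OC`

No bond forms or breaks: this is a turn around the bond from carbon to nitrogen of an N-aryl amide. The moving part is C4-N3: on its carbon end sit O1 and C5, on its nitrogen end H3 and C6, and we track those atoms. Both geometries and energies are those of the neural network potential OrbMol v2.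

The forecaster had a note on the starting form, the drawing and the kind of step, and no number. It read the start as an ordinary secondary anilide with H3 aimed toward C5, where H3 could reach the oxygen of the benzamide on N7 and form an internal hydrogen bond worth real energy in the gas phase. It reasoned that turning about C4-N3 would break the donation from the N3 lone pair into the carbonyl, a loss softened here as the aryl ring, helped by its fluorine, already drew on that lone pair. It added that the congestion at C5 would strain the start a little and trim the barrier, while the hydrogen bond had to be paid for on the way up, and it settled near a normal anilide value. For the end it pictured the aryl ring pushed at C5 and forced out of conjugation, with the hydrogen bond gone, and it put that form well above the start. At the saddle it pictured N3 pyramidalising and C4-N3 stretching toward a single bond.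

Now we turn to the calculation and set the ends of the motion on the board. At the outset C6 stands on the side of O1, and at the finish H3 does. The zero is the starting minimum, with gas-phase electronic energy. We find a saddle point 9.1 kcal/mol above the start. The path was traced from one starting conformer. The guess for the barrier, 18.0 kcal/mol, proved 8.9 kcal/mol too high. The end lies 7.0 kcal/mol above the start, which leaves a return barrier of 2.1 kcal/mol. For the end minus the start the guess, 7.0 kcal/mol, equals what was computed.

Next we put the geometry beside the energies. At the top C4-N3 stands at 1.45 Å; it is 1.38 Å at the outset and 1.41 Å at the finish. The guess for the axis at the saddle point, 1.43 Å, lay 0.02 Å too short. Let us follow the torsions from O1 and then take stock of the nitrogen. The torsion O1-C4-N3-H3 reads 73° at the top, against about 165° at the outset and about 20° at the finish. At the top the torsion angle O1-C4-N3-C6 comes to -61°; it is about 15° at the outset and about -115° at the finish. At the top both groups on N3 lean toward O1, one on each face of the carbonyl plane. The total of the bond angles around N3 reads about 345° at the top, against 355° at the outset and 344° at the finish.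

We check the carbonyl carbon's other bonds. At the outset C4-O1 is 1.21 Å, at the top 1.20 Å, at the finish 1.20 Å. C4-C5 passes from 1.54 Å at the outset to 1.53 Å at the top and to 1.54 Å at the finish. OrbMol v2 imitates ωB97M-V in def2-TZVPD. We finish at the far end of the chain, where the other amide sits. The distance H3···N7 goes from 2.3 Å at the outset to 3.2 Å at the top and to 3.8 Å at the finish. A turn about C6-N3 comes with the motion. Just one of the two paths over the top was followed.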